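What does a second kind of calculation do to the barrier of this step, and what do I allow for on a next step like it?

Begin with the groups that sit on and next to the reacting atoms in the reaction as drawn: `CC/[CH:5]=[C:4](\Cl)[CH+][CH:7]=[CH2:2]>>CC[C@@H:5]1[CH2:2][CH+:7]C=[C:4]1Cl`. The step drawn here, read from left to right, is a 4 pi electrocyclic ring closure of a pentadienyl cation.

The reactant holds an open stretch of five carbons: C2, C7, an unlabelled middle carbon, C4 and C5. The formal positive charge is drawn on that middle carbon, which bears one hydrogen. Two double bonds flank it, C2-C7 on one side and C4-C5 on the other. C2 is a bare methylene end: it bears two hydrogens and no other group. Its neighbour C7 bears one hydrogen. At the other end of the stretch, C5 bears one hydrogen and an ethyl group, and its neighbour C4 bears a chlorine atom. Both substituents lie at the C5 end, and the C2 end carries none.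

Now the changes. The two ends of the stretch meet: C2-C5 forms, and it is the one new bond of the step. C2-C7 drops to a single bond, and C4-C5 drops to a single bond. Nothing breaks outright.

The product holds a five-membered ring of carbon atoms. In it C5 is a stereocentre with its ethyl group and one hydrogen, and C2 is a ring methylene. A new double bond joins C4, still bearing chlorine, to the unlabelled carbon, and the formal positive charge is now drawn on C7.

Geometries from B3LYP-D3(BJ)/def2-SVP; on them electronic energies in the gas phase, barriers from the reactant at its lowest located minimum. 12.5 kcal/mol at B3LYP-D3(BJ)/def2-SVP, 10.3 kcal/mol at ωB97M-V/def2-TZVP: this step's barrier moves by -2.2 kcal/mol between the two. The class's own record, 87 steps computed alike: a median move of -2.1 kcal/mol, eight of ten from -4.3 kcal/mol to -0.3 kcal/mol: this step lies inside that span. Add the class's median to a barrier at B3LYP-D3(BJ)/def2-SVP: in eight of ten or more of these steps the sum lay within 2.2 kcal/mol of the barrier at ωB97M-V/def2-TZVP; on a next step of the class allow for as much. For this step too the sum came within the allowance: 10.4 kcal/mol, 0.1 kcal/mol from its barrier at ωB97M-V/def2-TZVP; with nothing added the two barriers lie 2.2 kcal/mol apart; this step is one of the 87 steps counted.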